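Let us put `C=[C:8]=[N:2][CH2:3][O:5]N` on the board and read what sits where. N2 stands in the middle of things: on one side it is doubly bonded to C8, which in turn carries a second double bond to a terminal methylene group, so C8 is the central carbon of a cumulated unit. On the other side N2 is singly bonded to C3, a methylene carbon, and C3 carries O5, whose other neighbour is an amino group. Next to it we draw the product, `C=[C:8]([N:2]=[CH2:3])[O:5]N`. There O5, with its amino group, sits on C8, and C3 has become a terminal methylene doubly bonded to N2.

Which bonds have to change? C3-O5 breaks and C8-O5 forms. In the drawings C3-N2 rises to a double bond and C8-N2 drops to a single bond. The atoms involved are C3, N2, C8 and O5, so the reacting atoms form a ring of four atoms at the saddle point.

What would one say with nothing but these drawings? The forecaster pictured the oxygen bridging the two carbons above the nitrogen, and it reasoned that both carbon-oxygen distances should therefore be long compared with an ordinary single bond. The forecaster argued that the saturated carbon should give up its substituent easily and that the product should lie below the reactant, so it expected the breaking bond to be further along than the forming one. On the energy, the forecaster judged a four-centre shift of this kind to be electronically disfavoured and geometrically costly, so it expected a high barrier. It thought that some charge separation, with negative charge on the oxygen, could soften the cost, but it expected little help from that in the gas phase.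

Now we look at the geometry of the saddle point. The calculation finds that C3-O5 at the transition state, 1.78 Å, is longer than C8-O5, 1.69 Å. On the breaking bond: the blind forecast of 1.95 Å for C3-O5 at the transition state came out 0.17 Å too long. On the forming bond: the forecast of 2.05 Å for C8-O5 came out 0.36 Å too long.

Lengths alone do not tell us how much bonding is there, and for that we need a definition: by bond order is meant the Wiberg bond order in the IAO basis, by charge the IAO charge, at B3LYP-D3(BJ)/def2-SVP on the data set's geometries. The calculation gives C3-O5 with a bond order of 0.56 at the transition state and C8-O5 with a bond order of 0.61. Around the nitrogen it gives C3-N2 with a bond order of 1.27 and C8-N2 with a bond order of 1.44. Counted as shares of each bond's own change, C3-O5 has made 43% of its change in bond order, and C8-O5 has made 60% of its change in bond order. On the comparison of the two: the blind forecast that C3-O5 would be further along than C8-O5 at the transition state has the numbers leaning against it: they put C8-O5 ahead, though not by enough on every measure for a firm call. For the pair as a whole, the two forming and breaking bonds have made 52% of their change in bond order on average at the transition state, and this is a central transition state.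

How much charge does the bridging oxygen carry? The calculation puts -0.25 e on O5 at the transition state, with 0.29 e on C8 and 0.08 e on C3.

Only now do we ask how high this sits, and we fix the convention beforehand: barriers are counted from the reactant as the data set optimised it on its own; unless something else is named they are given in electronic energy, in the gas phase, at B3LYP-D3/TZVP. Bond orders and charges are ours, at B3LYP-D3(BJ)/def2-SVP on the geometries of the RGD1 data set; the energies are that set's own, at B3LYP-D3/TZVP; the set assigned the saddle point to this reaction with a trained classifier, and it reports no path followed from it at a DFT level. The data set lists this step in the opposite direction: the side told here as the reactant is the one that it lists as the product, and the barrier told here is counted from the data set's own energies of the saddle point and of that side. For the four-membered saddle point the calculation gives a barrier of 53.8 kcal/mol in electronic energy at B3LYP-D3/TZVP in the gas phase (above the reactant as the data set optimised it on its own). On that height: the blind forecast of 38.0 kcal/mol for the barrier in electronic energy at B3LYP-D3/TZVP in the gas phase (above the reactant as the data set optimised it on its own) came out 15.8 kcal/mol too low. Comparing the two sides, the calculation gives a -6.5 kcal/mol reaction energy in electronic energy at B3LYP-D3/TZVP in the gas phase (between the molecules of the two sides, each as the data set optimised it on its own). For the way back it gives a 60.3 kcal/mol reverse barrier in electronic energy at B3LYP-D3/TZVP in the gas phase (above the product as the data set optimised it on its own).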